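`C[Si](C)(C)c1ccc[c:9]([O:4][C:8](C)=[S:7])c1`

The ring carbon C9 carries O4 on the left of `C[Si](C)(C)c1ccc[c:9]([O:4][C:8](C)=[S:7])c1>>C[Si](C)(C)c1ccc[c:9]([S:7][C:8](C)=[O:4])c1` and S7 on the right. On the left, O4 is joined to C8, and C8 bears a methyl group and a double bond to S7. On the right, S7 is joined to C8, and C8 bears the same methyl group and a double bond to O4. A trimethylsilyl group stands on the ring, with one ring carbon between its point of attachment and C9. This group and the methyl group take part in no bond change as drawn, and neither side carries a formal charge. Reading across the two sides, C9-S7 forms and C9-O4 breaks. O4-C8 rises to a double bond, and C8-S7 drops to a single bond. The three atoms O4, C8 and S7 make up the chain to which C9 is attached at one end on the left and at the other end on the right.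

The step drawn here, read from left to right, is a 1,3 shift of an aryl group from oxygen to sulfur in O-aryl thiono compounds.

The saddle point and the minima on both sides were optimised at B3LYP-D3(BJ)/def2-SVP, and every other level here is a single point on those structures. How high is the saddle point above the reactant at each level? What energy separates the two ends of the step? How far apart do two levels place the barrier?

Here the level is B3LYP-D3(BJ)/def2-SVP in the gas phase, energies are told in electronic energy and a barrier is measured from the reactant at its lowest located minimum, save where something else is named. For the level of the geometry, the calculation yields a barrier that comes to 41.8 kcal/mol in electronic energy above the reactant at its lowest located minimum at B3LYP-D3(BJ)/def2-SVP in the gas phase. A single point then gives a barrier that comes to 45.9 kcal/mol in electronic energy above the reactant at its lowest located minimum at M06-2X/6-311+G(d,p)//B3LYP-D3(BJ)/def2-SVP in the gas phase. Another single point gives a barrier that comes to 40.8 kcal/mol in electronic energy above the reactant at its lowest located minimum at PBE0-D3(BJ)/def2-TZVP//B3LYP-D3(BJ)/def2-SVP in the gas phase.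

Now the two ends of the step. The level of the geometry yields a reaction energy that comes to -11.0 kcal/mol in electronic energy between the reactant and the product, each at its lowest located minimum at B3LYP-D3(BJ)/def2-SVP in the gas phase. The first single point gives a reaction energy that comes to -10.7 kcal/mol in electronic energy between the reactant and the product, each at its lowest located minimum at M06-2X/6-311+G(d,p)//B3LYP-D3(BJ)/def2-SVP in the gas phase. The second gives a reaction energy that comes to -13.3 kcal/mol in electronic energy between the reactant and the product, each at its lowest located minimum at PBE0-D3(BJ)/def2-TZVP//B3LYP-D3(BJ)/def2-SVP in the gas phase.

What separates the barrier at the level of the geometry from the barrier at the first single point? From B3LYP-D3(BJ)/def2-SVP to M06-2X/6-311+G(d,p)//B3LYP-D3(BJ)/def2-SVP the barrier, counted from the reactant at its lowest located minimum, rises by 4.1 kcal/mol; both barriers are in electronic energy in the gas phase.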